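`COC(=O)[N-:1]/[N+:4](C)=[N:2]/C.C[C:7]#[C:8]Br`

The ring of reacting atoms at the saddle point has five members, N1, N4, N2, C8 and C7, and the reaction that holds them is drawn as `COC(=O)[N-:1]/[N+:4](C)=[N:2]/C.C[C:7]#[C:8]Br>>COC(=O)[N:1]1[N:4](C)[N:2](C)[C:8](Br)=[C:7]1C`. The step drawn here, read from left to right, is a 1,3-dipolar cycloaddition of an azimine to an alkyne.

What does each molecule bring to that ring? The azimine `C/[N:2]=[N+:4](\C)[N-:1]C(=O)OC` brings a chain of three nitrogens, N1, N4 and N2. N1 carries a formal negative charge and N4 a formal positive charge. N4 is joined to N2 by a double bond and to N1 by a single bond. The alkyne `C[C:7]#[C:8]Br` brings the two carbons of its triple bond, C7 and C8.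

Which groups sit on the reacting atoms? N1 bears a methoxycarbonyl group, and the carbonyl carbon of that group is the atom next to N1. N4 and N2 each bear one methyl group. C7 bears a methyl group and C8 bears a bromine atom. Each of the five atoms carries exactly one substituent, and none of them bears a hydrogen.

Which end of the azimine meets which end of the alkyne? N2, the methyl-bearing nitrogen at the end of the chain, meets C8, the carbon with the bromine. N1, the nitrogen with the methoxycarbonyl group, meets C7, the carbon with the methyl group. Two bonds form: N2-C8 and N1-C7.

What becomes of the bonds already there? N2-N4 drops to a single bond, and C8-C7 drops to a double bond. No bond breaks and no atom leaves: every atom of both molecules stays in the one product, with the bromine still on C8 and the methyl group still on C7.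

What does the product look like? The product `COC(=O)[N:1]1[C:7](C)=[C:8](Br)[N:2](C)[N:4]1C` is a neutral ring of five atoms, three nitrogens in a row and two carbons. The formal charges on N1 and N4 are gone. Each of the three ring nitrogens now has three single bonds, and the one double bond of the ring lies between the two carbons.

A bond's progress is the share made of its change in Wiberg bond order from end to end of the path; the energies, electronic, in the gas phase, at B3LYP-D3(BJ)/def2-SVP, count from the complex of the two partners. 16.9 kcal/mol is the barrier, -50.8 kcal/mol the reaction energy. The saddle point has N2-C8 at 2.17 Å (bond order 0.31) and N1-C7 at 2.23 Å (bond order 0.27).

There the two forming bonds have come 28% of their way on the mean; in its class, 158 steps computed alike, the median is 30% and eight of ten lie between 28% and 32%: this step lies at the lower edge of that span, within a point of its end. Of these steps the half with a reaction energy of -51.5 kcal/mol or under has its saddle points at a median of 29%, the other half at 30%: within a point of each other: in this class the two halves do not part; this step is of the less downhill half. Three classes, computed alike and ordered by their median reaction energies, each with that median and, behind it, the median of how far the bonds have come at its saddle points: this step's own class, 158 steps: -51.5 kcal/mol, 30%; 174 steps of the kind a 6 pi electrocyclic ring closure: -22.7 kcal/mol, 40%; 143 steps of the kind a [2+2] cycloreversion of a beta-lactone to a ketene and a carbonyl compound: +25.4 kcal/mol, 62%. Eight of ten or more of the steps of this step's class keep within 2 points of its median; allow for as much on a next step of the class.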